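Two new bonds have to be made in `O=C[C:2]([CH:1]=[CH2:8])=[CH2:4].C1CC[C:9](=[S:5])C1>>O=C[C:2]1=[CH:1][CH2:8][S:5][C:9]2(CCCC2)[CH2:4]1`: C4-C9 and C8-S5. As drawn, from left to right, this step is a hetero-Diels-Alder reaction of a diene with a thiocarbonyl compound. The diene `[CH2:8]=[CH:1][C:2](=[CH2:4])C=O` is a chain of four carbons in the order C8, C1, C2, C4, with the double bonds C1-C8 and C4-C2 at its two ends and the single bond C2-C1 between them. C8 and C4 are methylene ends, C1 carries one hydrogen, and C2 carries a formyl group. The thiocarbonyl compound `[S:5]=[C:9]1CCCC1` has S5 double-bonded to C9, and C9 is a member of a saturated five-membered carbon ring. In the drawn change, C1-C8, C4-C2 and C9-S5 each drop to a single bond, and C2-C1 rises to a double bond. The product `O=C[C:2]1=[CH:1][CH2:8][S:5][C:9]2(CCCC2)[CH2:4]1` has a new six-membered ring of C2, C1, C8, S5, C9 and C4, and C9 is now the spiro atom that this ring shares with the five-membered ring. C8 and C4 are methylene groups of the new ring, and the formyl group stands on its alkene carbon C2. Counted from the separated molecules: electronic energies, gas phase, geometries from B3LYP-D3(BJ)/def2-SVP throughout. +3.2 kcal/mol: by so much this step's barrier moves from B3LYP-D3(BJ)/def2-SVP, 7.2 kcal/mol, to B3LYP-D3(BJ)/def2-TZVP, 10.4 kcal/mol. In its class 148 steps are computed alike, median move +3.6 kcal/mol; eight of ten of those steps lie between +2.6 kcal/mol and +4.5 kcal/mol: this step lies inside that span. An estimate for a next step of the class computed alike: its barrier at B3LYP-D3(BJ)/def2-SVP and the class's median on top, 1.0 kcal/mol either way, for the barrier at B3LYP-D3(BJ)/def2-TZVP; eight of ten or more of the counted steps bear that out. Left as they are, this step's two barriers are 3.2 kcal/mol apart; with the median added the sum reads 10.8 kcal/mol and misses by 0.4 kcal/mol: within the allowance. This step belongs to the 148 steps counted.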